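`c1cc[c:7]([O:8]/[CH:2]=[N:6]/C2CCC2)cc1>>c1cc[c:7]([N:6](C2CCC2)[CH:2]=[O:8])cc1`

`Fc1ccccc1/[N:6]=[CH:2]/[O:8][c:7]1ccccc1>>Fc1ccccc1[N:6]([CH:2]=[O:8])[c:7]1ccccc1`

The two reactions drawn here belong to one class: read from left to right, each is a Chapman rearrangement.

One group separates the two structures: the cyclobutyl member carries a cyclobutyl group on N6, and the 2-fluorophenyl member carries a 2-fluorophenyl group on that same nitrogen. The rest of the two starting materials is identical. Each is a phenyl imidate: the carbon C2 holds one hydrogen, a double bond to N6 and a single bond to O8, and O8 is bonded to C7, a carbon of a plain phenyl ring.

Both reactions make the same changes at these atoms. The phenyl ring changes partners through C7: the C7-N6 bond forms and the C7-O8 bond breaks. Reading from left to right, C2-N6 drops to a single bond and O8-C2 rises to a double bond.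

The changed group is attached directly to N6, an atom that gains the new bond to C7 and gives up its double bond to C2. None of the group's own bonds is drawn as forming or breaking. The cyclobutyl group is a saturated ring of four carbons, joined through one of them. The 2-fluorophenyl group is a benzene ring joined through one carbon, with a fluorine on the ring carbon next door. One carbon lies between N6 and the carbon that bears the fluorine.

The products are formamides, with C2 keeping its hydrogen and N6 bonded to three carbons. The cyclobutyl member gives a formamide with a phenyl and a cyclobutyl group on N6; the 2-fluorophenyl member gives one with a phenyl and a 2-fluorophenyl group on N6.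

Both members' barriers are counted from the reactant at its lowest located minimum; gaps of 1.0 kcal/mol or less are left uncalled; the energies at both levels rest on the geometries optimised at B3LYP-D3(BJ)/def2-SVP; all barriers here are electronic energies in the gas phase.

The cyclobutyl member's barrier stands at 46.7 kcal/mol and the 2-fluorophenyl member's at 44.7 kcal/mol at B3LYP/def2-SVP: the two lie 2.0 kcal/mol apart, and the 2-fluorophenyl member has the lower barrier.

At B3LYP-D3(BJ)/def2-SVP, the cyclobutyl member has a barrier of 44.9 kcal/mol and the 2-fluorophenyl member one of 43.1 kcal/mol; the 2-fluorophenyl member's is the lower by 1.8 kcal/mol.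

From B3LYP/def2-SVP to B3LYP-D3(BJ)/def2-SVP the cyclobutyl member's barrier moves by -1.8 kcal/mol and the 2-fluorophenyl member's by -1.6 kcal/mol; the gap between the two, counted as the 2-fluorophenyl member's barrier less the cyclobutyl member's, changes from -2.0 kcal/mol to -1.8 kcal/mol, by 0.2 kcal/mol.

Among 178 counted pairs that 132 reactions of the class form, 0.2 kcal/mol is the median size of a barrier's move and 0.2 kcal/mol that of a gap's; eight of ten gaps move by 0.8 kcal/mol or less; where the gap is called at B3LYP/def2-SVP, in 94 pairs, the order holds at B3LYP-D3(BJ)/def2-SVP in 86, turns in none and is too close to call in 8; this pair is one of those counted.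

When a further pair of the class is taken up, take the gap at B3LYP/def2-SVP as the estimate of the gap at B3LYP-D3(BJ)/def2-SVP, usually to within 0.8 kcal/mol; a single barrier moves no further here than a gap: 0.2 kcal/mol in the median against 0.2 kcal/mol; what is counted is what the change of level does to a pair's gap, not the error of either level.

The gap of this pair moves by 0.2 kcal/mol, which lies within the 0.8 kcal/mol that covers eight cases of ten; the order of the two holds, with the 2-fluorophenyl member the lower at B3LYP/def2-SVP as at B3LYP-D3(BJ)/def2-SVP.

How often such an estimate holds was counted on some computed cases of the class; for further cases it may hold less often.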